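I start at the reactant end of the path and write the step down. The step as drawn is `CC[C:7]1=[C:9](C)[CH2:6]O[CH2:5]1>>CC[c:7]1[c:9](C)[cH:6]o[cH:5]1.[H][H]`. The step drawn here, read from left to right, is a loss of dihydrogen from a five-membered ring (a 1,4-elimination across the ring).

I read the left side. The ring has five atoms: C5, the oxygen, C6, C9 and C7. The oxygen is bonded to both C5 and C6. C5 and C6 are methylene carbons, and each carries two hydrogens. H5 is one of the pair on C5. H6 is one of the pair on C6. C7 carries the ethyl group. C9 carries the methyl group. The double bond joins C7 and C9. C6 is bonded to C9, and C5 is bonded to C7.

Now the right side. The ring still has its five atoms and both substituents. C5 and C6 each carry one hydrogen. The other product is dihydrogen, made from H5 and H6. I go through the bonds as drawn. C5-H5 breaks. H6-C6 breaks. H6-H5 forms. The ring changes as well: C6-C9 gains double-bond character, and so does C7-C5, while C7-C9 loses some.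

I hold on to two open matters: the place of the transition state on the path, and the order of the two breaking bonds. Now I fix my terms. The level is B3LYP-D3(BJ)/def2-SVP in the gas phase and the energies are given in electronic energy, unless something else is named; a barrier is counted from the minimum at the reactant end of the path. The bond orders are of Wiberg's kind, in the IAO basis and the charges are IAO charges.

My eye goes to H6 and H5, the pair that must meet, and to their carbons, C6 and C5. 2% into the stretch of the path in which the bonds change, the electronic energy at B3LYP-D3(BJ)/def2-SVP in the gas phase stands at 22.7 kcal/mol above the minimum at the reactant end of the path; H6-H5 is 1.67 Å long (bond order 0.04), H6-C6 is 1.17 Å long (0.87), C5-H5 is 1.17 Å long (0.87).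

Where does the transition state lie? The transition state comes at 37% of the stretch of the path in which the bonds change. I look at H6 and H5 again, then at C6 and C5. 37% into the stretch of the path in which the bonds change, the electronic energy at B3LYP-D3(BJ)/def2-SVP in the gas phase stands at 51.7 kcal/mol above the minimum at the reactant end of the path; H6-H5 is 1.06 Å long (bond order 0.42), H6-C6 is 1.51 Å long (0.46), C5-H5 is 1.51 Å long (0.46).

I commit to that point as the top of the climb. The calculation puts the climb at a barrier of 51.7 kcal/mol in electronic energy above the minimum at the reactant end of the path at B3LYP-D3(BJ)/def2-SVP in the gas phase. Beside it stands a barrier of 54.8 kcal/mol in electronic energy above the minimum at the reactant end of the path at ωB97M-V/def2-TZVP//B3LYP-D3(BJ)/def2-SVP in the gas phase.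

The path runs in one stage. Do H6-C6 and C5-H5 change one after the other, or in the same motion? Along the path H6-C6 and C5-H5 change together. And which of H6-C6 and C5-H5 has come further at the transition state? At the transition state, H6-C6 and C5-H5 are about equally far along. How much of the change in bond order has been made there? The three forming and breaking bonds have made 48% of their change in bond order at the transition state, on average: by that measure (under 40% early, over 60% late) it is central; where it lies on the way, in per cent of the stretch, is another measure.

At 37% of the stretch of the path in which the bonds change the path is not yet at its end: the energy there lies 38.7 kcal/mol above the minimum at the product end of the path. The step as a whole has a 13.0 kcal/mol reaction energy in electronic energy between the minima at the two ends of the path at B3LYP-D3(BJ)/def2-SVP in the gas phase.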